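I start with the bonds in `COc1ccc([C:4]2=[CH:3][C:2](=O)[C@@H:9]2F)cc1>>COc1ccc(/[C:4]([CH:3]=[C:2]=O)=[CH:9]/F)cc1`. C2-C9 breaks, and that is the one bond drawn as lost; nothing new is joined. Now I read the reactant atom by atom. C2, C3, C4 and C9 make a four-membered ring. C2 carries the ketone oxygen, C3 carries a hydrogen, C4 carries the methoxyphenyl group, and C9 carries the fluorine and a hydrogen. With C2-C9 gone, the ring is open and the chain runs from C2 through C3 and C4 to C9. C3-C4 drops to a single bond. C2-C3 rises to a double bond, so C2 ends up doubly bonded on both sides, to C3 and to its oxygen. C4-C9 rises to a double bond, so the fluorine ends up on a doubly bonded carbon. That settles the drawing for me.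

The step drawn here, read from left to right, is an electrocyclic ring opening of a cyclobutenone to a vinylketene.

Two things are open. How high is the saddle point of this step? And how far does that number differ from one level of theory to another? I have one set of structures to work with: the saddle point and the minima on both sides were optimised at B3LYP-D3(BJ)/def2-SVP. Every other level I take up is a single point on those structures.

I begin where the structures were found. The level is B3LYP-D3(BJ)/def2-SVP in the gas phase and the energies are given in electronic energy, unless something else is named; a barrier is counted from the reactant at its lowest located minimum. The step carries a barrier in electronic energy above the reactant at its lowest located minimum at B3LYP-D3(BJ)/def2-SVP in the gas phase that comes to 34.2 kcal/mol. For the two ends of the step I note a -0.3 kcal/mol reaction energy in electronic energy between the separate, relaxed molecules of the two sides at B3LYP-D3(BJ)/def2-SVP in the gas phase.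

Now I go through the others one at a time, in the order their names suggest. The step carries a barrier in electronic energy above the reactant at its lowest located minimum at B3LYP/def2-SVP//B3LYP-D3(BJ)/def2-SVP in the gas phase that comes to 34.8 kcal/mol. Its two ends give a 0.8 kcal/mol reaction energy in electronic energy between the separate, relaxed molecules of the two sides at B3LYP/def2-SVP//B3LYP-D3(BJ)/def2-SVP in the gas phase. Going from B3LYP-D3(BJ)/def2-SVP to B3LYP/def2-SVP//B3LYP-D3(BJ)/def2-SVP, in electronic energy in the gas phase, moves the barrier, counted from the reactant at its lowest located minimum, by 0.6 kcal/mol, which counts as about the same.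

Then I take the next name. Here the step shows a barrier in electronic energy above the reactant at its lowest located minimum at ωB97X-D/def2-SVP//B3LYP-D3(BJ)/def2-SVP in the gas phase that comes to 39.2 kcal/mol. The two ends come out with a 3.1 kcal/mol reaction energy in electronic energy between the separate, relaxed molecules of the two sides at ωB97X-D/def2-SVP//B3LYP-D3(BJ)/def2-SVP in the gas phase. Going from B3LYP-D3(BJ)/def2-SVP to ωB97X-D/def2-SVP//B3LYP-D3(BJ)/def2-SVP, in electronic energy in the gas phase, raises the barrier, counted from the reactant at its lowest located minimum, by 5.0 kcal/mol.

One name remains. I read the step there as a barrier in electronic energy above the reactant at its lowest located minimum at ωB97M-V/def2-TZVP//B3LYP-D3(BJ)/def2-SVP in the gas phase that comes to 37.3 kcal/mol. Its two ends stand at a 1.6 kcal/mol reaction energy in electronic energy between the separate, relaxed molecules of the two sides at ωB97M-V/def2-TZVP//B3LYP-D3(BJ)/def2-SVP in the gas phase. Going from B3LYP-D3(BJ)/def2-SVP to ωB97M-V/def2-TZVP//B3LYP-D3(BJ)/def2-SVP, in electronic energy in the gas phase, raises the barrier, counted from the reactant at its lowest located minimum, by 3.1 kcal/mol.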